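The forecaster thought of a ketene closing onto an aldehyde carbonyl to give a lactone. I check that against the structures before anything else. Partner A is `C[C:2](Cl)=[C:1]=O`, which bears C1 and C2, and partner B is `[O:6]=[CH:7]C(F)F`, which bears O6 and C7. C2 carries the methyl group and the chlorine. C1 is doubly bonded to C2 and to its own oxygen. C7 is doubly bonded to O6 and carries the difluoromethyl group and a hydrogen. Two bonds must form, C1-O6 and C2-C7. The product is drawn with a four-membered ring.

Now I follow the forecaster's line step by step. The forecaster reasoned that O6 would act as a nucleophile toward the strongly electrophilic carbon C1. It expected C1-O6 to be short at the transition state. It expected C2-C7 to be still long there, with the terminal carbon swinging around only gradually.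

Next comes the height of the barrier. The forecaster argued that the chlorine on C2 would make C1 more electrophilic and would lower the barrier. It reasoned that the difluoromethyl group would make O6 a poorer nucleophile and would raise the barrier. The forecaster assumed that ring closure and the loss of the cumulene would have to be paid for before the ester bond returned the energy. It judged these effects against each other to reach one figure.

One question remains, the look of the transition state. The forecaster concluded that a structure with one bond partly made and the other still long would be central.

I commit to that and turn to the calculation. The level is ωB97M-V/def2-TZVP//B3LYP-D3(BJ)/def2-SVP in the gas phase and the energies are given in electronic energy, unless something else is named; a barrier is counted from the separated molecules. On the shape of the reaction, the path runs in one stage. I want the energy split next. The 27.7 kcal/mol of electronic energy to distort partner A, the 4.8 kcal/mol of electronic energy to distort partner B and the electronic interaction energy of -11.8 kcal/mol between them add up to the barrier of 20.7 kcal/mol in electronic energy above the separated molecules at B3LYP-D3(BJ)/def2-SVP in the gas phase. The barrier I carry forward is a barrier of 27.5 kcal/mol in electronic energy above the separated molecules at ωB97M-V/def2-TZVP//B3LYP-D3(BJ)/def2-SVP in the gas phase. The blind forecast of 28.0 kcal/mol for the barrier in electronic energy above the separated molecules at ωB97M-V/def2-TZVP//B3LYP-D3(BJ)/def2-SVP in the gas phase was 0.5 kcal/mol too high, which counts as a hit. Over the whole step, the calculation has a -42.6 kcal/mol reaction energy in electronic energy between the separate, relaxed molecules of the two sides at ωB97M-V/def2-TZVP//B3LYP-D3(BJ)/def2-SVP in the gas phase. I note the frontier orbitals as well. The gap from the HOMO of partner B to the LUMO of partner A at B3LYP-D3(BJ)/def2-SVP, 6.0 eV, is larger than the gap from the HOMO of partner A to the LUMO of partner B at B3LYP-D3(BJ)/def2-SVP, 4.3 eV.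

Now the geometry of the saddle point, one bond at a time. The optimised structure has C2-C7 measuring 2.61 Å at the transition state. The forecast of 2.25 Å for C2-C7 was 0.36 Å too short. The second forming bond comes next, with C1-O6 measuring 1.64 Å. The forecast of 1.80 Å for C1-O6 was 0.16 Å too long. For scale, I set beside these C2-C7 measuring 1.55 Å at the product end of the path and C1-O6 measuring 1.37 Å.

How far have the bonds come? The charges are IAO charges and the bond orders are of Wiberg's kind, in the IAO basis, at B3LYP-D3(BJ)/def2-SVP. The forming bonds stand at a C2-C7 bond order of 0.25 at the transition state and a C1-O6 bond order of 0.56. The other two bonds stand at a C2-C1 bond order of 1.34 and a C7-O6 bond order of 1.46. On the charge between the molecules, partner A has taken up 0.09 e of charge at the transition state. I put the progress down bond by bond. C2-C7 has made 26% of its change in bond order at the transition state. C1-O6 has made 54% of its change in bond order. The two forming bonds have made 40% of their change in bond order on average. The calculation also yields a synchronicity of 0.65 at the transition state. The blind forecast that the transition state would be central does not hold: the transition state is early.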